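Here is the step on the board: `C/[CH:2]=[CH:3]/[CH:8]=[CH:1]/C.CCOC(=O)[C:6]#[CH:7]>>CCOC(=O)[C:6]1=[CH:7][C@@H:2](C)[CH:3]=[CH:8][C@H:1]1C`. We start with what hangs on the reacting atoms. C1 and C2, the two ends of the four-carbon chain, each carry a methyl group, while C3 and C8 between them carry only hydrogen. On the other partner, C6 carries the ethyl ester group and C7 carries a hydrogen. Reading across the arrow, C2-C7 forms and C1-C6 forms, so a six-membered ring closes. C3-C8 rises to a double bond, and C2-C3 and C8-C1 each drop to a single bond. C7-C6 is drawn triple on the left and double on the right.

The step drawn here, read from left to right, is a Diels-Alder reaction with an alkyne as the dienophile.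

Turning an acyl group about its bond to the alkyne carbon can give more than one saddle point, and this record holds one, so its barrier is not shown to be the lowest; in a check of twelve reactions of ester and ketone alkynes (b3lyp-d3bj with def2-svp, three starts each, one group turned) two or three were found, the next about as high as the lowest on ten.

What should such a pair cost? The forecaster reasoned that the end methyl groups would raise the filled frontier orbital of the diene, and that the ester group would lower the empty orbital of the alkyne. It reasoned that the narrower gap should lower the barrier relative to an unsubstituted pair. The methyl groups should also add cost in the transition state, the diene would have to reach its planar s-cis form, and the linear alkyne would have to bend. The forecaster judged that these costs would offset part of the activation.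

The forecaster also expected a strongly exothermic step. It reasoned that two pi bonds would become two sigma bonds, and that the remaining alkyne pi bond would become a ring alkene pi bond conjugated with the ester. It expected the linear alkyne to give more than an alkene partner would. The loss of diene conjugation and the cost of the new ring should take back a slight share.

Now we need a height. For all that comes, unless something else is named, an energy here is an electronic energy at ωB97M-V/def2-TZVP on geometries from B3LYP-D3(BJ)/def2-SVP in the gas phase and a barrier is counted from the separated molecules. The calculation puts the climb at a barrier of 17.5 kcal/mol in electronic energy above the separated molecules at ωB97M-V/def2-TZVP//B3LYP-D3(BJ)/def2-SVP in the gas phase.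

The blind forecast of 22.0 kcal/mol for the barrier in electronic energy above the separated molecules at ωB97M-V/def2-TZVP//B3LYP-D3(BJ)/def2-SVP in the gas phase proved 4.5 kcal/mol too high.

We keep the structures and change the method. Taking it level after level on the same structures (the saddle point and the minima on both sides, from B3LYP-D3(BJ)/def2-SVP), the barrier in electronic energy above the separated molecules in the gas phase reads 10.9 kcal/mol at B3LYP-D3(BJ)/def2-SVP, 20.1 kcal/mol at B3LYP/6-31G(d), 13.9 kcal/mol at B3LYP-D3(BJ)/def2-TZVP, 18.3 kcal/mol at ωB97X-D/def2-TZVP and 17.5 kcal/mol at ωB97M-V/def2-TZVP.

Each of these can be set against the functional that made the geometries. Dropping the dispersion term and the basis together, from B3LYP-D3(BJ)/def2-SVP to B3LYP/6-31G(d)//B3LYP-D3(BJ)/def2-SVP the barrier, counted from the separated molecules, rises by 9.2 kcal/mol; both barriers are in electronic energy in the gas phase. On the triple-zeta side, from B3LYP-D3(BJ)/def2-SVP to B3LYP-D3(BJ)/def2-TZVP//B3LYP-D3(BJ)/def2-SVP the barrier, counted from the separated molecules, rises by 3.0 kcal/mol; both barriers are in electronic energy in the gas phase. With the range-separated functional, from B3LYP-D3(BJ)/def2-SVP to ωB97X-D/def2-TZVP//B3LYP-D3(BJ)/def2-SVP the barrier, counted from the separated molecules, rises by 7.4 kcal/mol; both barriers are in electronic energy in the gas phase.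

Where does the step lead? The path ends with a reaction energy that comes to -65.2 kcal/mol in electronic energy between the minima at the two ends of the path at ωB97M-V/def2-TZVP//B3LYP-D3(BJ)/def2-SVP in the gas phase. The geometry's own method has a reaction energy that comes to -65.1 kcal/mol in electronic energy between the minima at the two ends of the path at B3LYP-D3(BJ)/def2-SVP in the gas phase. We also have a reaction energy that comes to -67.3 kcal/mol in electronic energy between the separate, relaxed molecules of the two sides at ωB97M-V/def2-TZVP//B3LYP-D3(BJ)/def2-SVP in the gas phase.

The blind forecast of -46.0 kcal/mol for the reaction energy in electronic energy between the separate, relaxed molecules of the two sides at ωB97M-V/def2-TZVP//B3LYP-D3(BJ)/def2-SVP in the gas phase proved 21.3 kcal/mol too high.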